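`CC(=O)OC[C:1](=[O:8])[CH:2]=[C:3]=[O:4].[CH:10]#[CH:9]>>CC(=O)OC[c:1]1[o:8][cH:10][cH:9][c:3](=[O:4])[cH:2]1`

`Clc1ccccc1[C:1]([CH:2]=[C:3]=[O:4])=[O:8].[CH:10]#[CH:9]>>Clc1ccccc1-[c:1]1[cH:2][c:3](=[O:4])[cH:9][cH:10][o:8]1`

Each of the two reactions drawn here, read from left to right, is a [4+2] cycloaddition of an alpha-oxoketene with an alkyne to a 4H-pyran-4-one.

In both reactions the alkyne is the same molecule, ethyne, with one hydrogen on each of its carbons, C9 and C10. The ketene part is also the same: C2 carries one hydrogen and stands between the ketene carbon C3, doubly bonded to O4, and the carbonyl carbon C1, doubly bonded to O8. The chain O8, C1, C2, C3 is the four-atom unit of the cycloaddition, and ethyne is the two-atom unit. Two bonds form, O8-C10 and C3-C9, and no bond breaks. Within the chain, O8-C1 drops to a single bond, C2-C3 drops to a single bond and C1-C2 rises to a double bond, while the triple bond C10-C9 becomes a double bond. The one group that is changed stands on C1, an atom that forms no new bond and is bonded directly to O8, which does. In the acetoxymethyl member this group is a methylene carbon that carries the oxygen of an acetate ester; in the 2-chlorophenyl member it is a benzene ring with chlorine on the ring carbon next to the point of attachment. Each product is a pyranone with a six-membered ring. This ring runs O8, C1, C2, C3, C9, C10 and back to O8, with O4 as the carbonyl oxygen on C3 and the changed group on C1.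

A barrier means, for both members, the height above the separated molecules; gaps of 1.0 kcal/mol or less are left uncalled; the energies at both levels rest on the geometries optimised at B3LYP-D3(BJ)/def2-SVP; the barriers are given in electronic energy, in the gas phase. The acetoxymethyl member comes to a barrier of 15.9 kcal/mol at B3LYP-D3(BJ)/def2-SVP, the 2-chlorophenyl member to one of 14.8 kcal/mol: the 2-chlorophenyl member has the lower barrier, by 1.1 kcal/mol. For the acetoxymethyl member the barrier at B3LYP-D3(BJ)/def2-TZVP is 18.8 kcal/mol, for the 2-chlorophenyl member it is 17.9 kcal/mol; with 0.9 kcal/mol between the two, the barriers are too close to call. The change from B3LYP-D3(BJ)/def2-SVP to B3LYP-D3(BJ)/def2-TZVP moves the acetoxymethyl member's barrier by +2.9 kcal/mol and the 2-chlorophenyl member's by +3.1 kcal/mol; with its sign, as the 2-chlorophenyl member's barrier less the acetoxymethyl member's, the gap reads -1.1 kcal/mol and then -0.9 kcal/mol: a move of 0.2 kcal/mol. Taking the counted pairs of the class together, 299 pairs of 216 reactions, a single barrier moves by a median of 3.6 kcal/mol, the gap of a pair by a median of 0.3 kcal/mol, signs left aside; eight of ten gaps stay within 0.6 kcal/mol; 196 of the pairs have a gap that is called at B3LYP-D3(BJ)/def2-SVP: at B3LYP-D3(BJ)/def2-TZVP the order is kept in 179 of these, turned round in none and too close to call in 17; this pair is one of those counted. When a further pair of the class is taken up, carry the gap over from B3LYP-D3(BJ)/def2-SVP to B3LYP-D3(BJ)/def2-TZVP unchanged and allow 0.6 kcal/mol, which covers eight cases of ten; a barrier by itself moves by 3.6 kcal/mol in the median, at least twice as far as a gap (0.3 kcal/mol); these numbers leave aside how near either level comes to the truth. With 0.2 kcal/mol, the move of this pair's gap lies within the allowance of 0.6 kcal/mol; and the order that is called at B3LYP-D3(BJ)/def2-SVP cannot be called at B3LYP-D3(BJ)/def2-TZVP.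

How often such an estimate holds was counted on some computed cases of the class; for further cases it may hold less often.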